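I start at the reactant end, where every bond is still as drawn. The molecule is `CC(N)(C=O)C=C=N`, and with labels it is `C[C:3]([CH:1]=O)([CH:7]=[C:6]=[NH:8])[NH2:9]`. I read it atom by atom. C3 carries four groups: a methyl group, the amino nitrogen N9, the aldehyde carbon C1, and the chain carbon C7. C7 is doubly bonded to C6, and C6 is doubly bonded to N8, which bears one hydrogen. That is my starting picture.

Now the product, `[H]/[N:8]=[C:6]([CH:1]=O)\[CH:7]=[C:3](\C)[NH2:9]`. The aldehyde carbon C1 sits on C6. It has left C3. So C6-C1 forms and C3-C1 breaks. The aldehyde group moves along the chain, from one end of the C3, C7, C6 unit to the other. The drawn double bonds move too. C3-C7 rises to a double bond. C6-C7 drops to a single bond. N9 stays on C3 and N8 stays on C6.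

I count the atoms that must come close. C1, C3, C7 and C6 make a ring of four at the transition state. N8 and N9 stand outside that ring.

My questions are these. Where on the path does the transition state lie? How do C3-C1 and C6-C1 stand against each other there? How high is the climb? Does the path hold one stage or several?

I need conventions before any number. One note on terms: by bond order is meant the Wiberg bond order in the IAO basis. And for the energies, barriers are counted from the minimum at the reactant end of the path; unless something else is named they are given in electronic energy, in the gas phase, at B3LYP-D3(BJ)/def2-SVP.

Now I walk the path. I watch C1 and its two partners, C3 and C6. At my opening stop, 24% into the stretch of the path in which the bonds change, the electronic energy at B3LYP-D3(BJ)/def2-SVP in the gas phase stands at 47.5 kcal/mol above the minimum at the reactant end of the path; C6-C1 is 2.25 Å long (bond order 0.18), C3-C1 is 1.90 Å long (0.57).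

I keep my eye on the same two distances and ask where the top is. The calculation finds that the transition state lies at 36% of the stretch of the path in which the bonds change. At that very place, 36% into the stretch of the path in which the bonds change, the electronic energy at B3LYP-D3(BJ)/def2-SVP in the gas phase stands at 58.0 kcal/mol above the minimum at the reactant end of the path; C6-C1 is 2.06 Å long (bond order 0.36), C3-C1 is 2.06 Å long (0.33).

How do the two bonds compare at the top? By the computed bond orders, at the transition state, C6-C1 is less advanced than C3-C1. For each bond there is also a midpoint of its change: C3-C1 is half changed at 30% of the stretch of the path in which the bonds change, and C6-C1 is half changed at 43% of that stretch. As for the character of the saddle point, judged by how far the bond changes have come, the transition state is central.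

Is there a resting place anywhere on the way? In the calculation, the path has a single stage.

Now the height. The path's own top gives a barrier of 58.0 kcal/mol in electronic energy above the minimum at the reactant end of the path at B3LYP-D3(BJ)/def2-SVP in the gas phase. A single-point energy on the same geometries gives a barrier of 63.7 kcal/mol in electronic energy above the minimum at the reactant end of the path at ωB97M-V/def2-TZVP//B3LYP-D3(BJ)/def2-SVP in the gas phase.

I go on past the top. What I want to see now is C1 settled on C6, and how distant C3 has become. On the product side, 74% into the stretch of the path in which the bonds change, the electronic energy at B3LYP-D3(BJ)/def2-SVP in the gas phase stands at 18.8 kcal/mol above the minimum at the reactant end of the path; C6-C1 is 1.58 Å long (bond order 0.89), C3-C1 is 2.53 Å long (0.05).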